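`CCC[C:5](CCC)=[N+:4](C)[BH3-:7]`

Two propyl chains sit on C5 and a methyl group sits on the neighbouring N4 in the step drawn as `CCC[C:5](CCC)=[N+:4](C)[BH3-:7]>>CCC[CH:5](CCC)[N:4](C)[BH2:7]`. The step drawn here, read from left to right, is a hydride shift from boron to carbon in the Lewis adduct of a borane and an imine. The step starts from the Lewis adduct of the borane and the imine, and the B-N bond stays; the saddle point and the path are computed here for that adduct alone, in the gas phase. In the reactant `[BH3-:7][N+:4](C)=[C:5](CCC)CCC`, C5 has three neighbours: the two chain carbons and N4, to which it is drawn with a double bond. C5 carries no hydrogen at this end of the step. N4 bears the positive formal charge and has the methyl carbon and B7 as its other partners. B7 bears the negative formal charge and holds three hydrogens, of which H7 is the one that reacts. The B7-H7 bond breaks, the H7-C5 bond forms, and C5-N4 drops to a single bond. In the product `[BH2:7][N:4](C)[CH:5](CCC)CCC`, C5 has four neighbours: the two chain carbons, N4 and the former H7. N4 is drawn neutral, with three single bonds. B7 is drawn neutral too, with N4 and two hydrogens as its partners. Barriers are heights above the reactant at its lowest located minimum; barriers are told in electronic energy, at B3LYP-D3(BJ)/def2-SVP; every structure stays as optimised in the gas phase; a solvent model changes the energy alone. For this step the calculation gives a barrier of 28.2 kcal/mol in the gas phase and of 29.8 kcal/mol in a conductor-like polarizable continuum model of toluene: a change of +1.6 kcal/mol. Across the 108 steps counted in this class, eight of ten shifts lie from +1.0 kcal/mol to +1.8 kcal/mol, around a median of +1.4 kcal/mol; this step is one of the counted; it lies within that span. If a further step of this class is in question, the barrier in the conductor-like model of toluene is estimated as the one in the gas phase plus 1.4 kcal/mol, in most cases within 0.4 kcal/mol (so far does the span reach from its median); no error of a continuum model is in that margin, only the spread of the shift. This step's barrier by the rule is 28.2 kcal/mol plus 1.4 kcal/mol, which is 29.6 kcal/mol; computed in the conductor-like model of toluene, the barrier is 29.8 kcal/mol; the gap, 0.2 kcal/mol, lies inside the margin; had nothing been added, 1.6 kcal/mol would lie between the two.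

How often such an estimate holds was counted on some computed cases of the class; for further cases it may hold less often.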